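Which groups sit on the reacting atoms? In the oxime `C/[CH:3]=[N:7]\O`, C3 carries a methyl group and one hydrogen and is joined by a double bond to N7, and N7 carries a hydroxyl group. In the amide `C[C:9](=O)[NH2:1]`, C9 is a carbonyl carbon that carries a methyl group and is joined by a single bond to N1, and N1 carries two hydrogens. Neither molecule bears a formal charge as drawn.

What do these two molecules become? As drawn, the step is `C/[CH:3]=[N:7]\O.C[C:9](=O)[NH2:1]>>C[C:9](=O)[N:7](O)[C@@H:3](C)[NH2:1]`. The steps of its class are taken from two public data sets and computed anew: those in which the same pattern of bonds between the same elements forms, breaks and changes in order.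

Which bonds change, and between which atoms? The acetyl unit, C9 with its methyl group and its carbonyl oxygen, changes nitrogen: the bond C9-N1 breaks and the new bond C9-N7 forms. N1 goes over to C3, where the new bond N1-C3 forms. The bond C3-N7 drops to a single bond, and C3 and N7 stay joined.

What does each reacting atom bear in the product? C3, now a stereocentre, bears its methyl group, its hydrogen, N7 and the amino group of N1. N7 bears its hydroxyl group, C3 and the acetyl unit, and C9 is now the carbonyl carbon of an amide link to N7. No hydrogen changes its atom between the two sides.

What shape do the reacting atoms take at the saddle point? There N1, C3, N7 and C9 form a ring of four atoms.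

The geometries come from B3LYP-D3(BJ)/def2-SVP; the barriers, electronic energies in the gas phase, count from the separated molecules. -0.9 kcal/mol: by so much this step's barrier moves from M06-2X/def2-TZVP, 47.2 kcal/mol, to ωB97M-V/def2-TZVP, 46.3 kcal/mol. In its class, 106 steps computed alike, the same change comes to -0.8 kcal/mol in the median and to between -1.7 kcal/mol and 0.0 kcal/mol in eight of ten: this step lies inside that span. In eight of ten or more of these steps the class's median, added to the barrier at M06-2X/def2-TZVP, gave the barrier at ωB97M-V/def2-TZVP to within 0.9 kcal/mol: on a next step of the class computed alike allow for that much. This step's own sum, 46.4 kcal/mol, misses its barrier at ωB97M-V/def2-TZVP by 0.1 kcal/mol: within the allowance; taken as it is, the barrier at M06-2X/def2-TZVP misses that at ωB97M-V/def2-TZVP by 0.9 kcal/mol; this step is one of the 106 steps counted.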